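`Oc1ccc([C@H:7]2[CH:4]=[CH:3][CH2:5]2)cc1>>Oc1ccc(/[CH:7]=[CH:4]/[CH:3]=[CH2:5])cc1`

`Fc1c(F)c(F)c([C@@H:7]2[CH:4]=[CH:3][CH2:5]2)c(F)c1F>>Fc1c(F)c(F)c(/[CH:7]=[CH:4]/[CH:3]=[CH2:5])c(F)c1F`

Each of the two reactions drawn here, read from left to right, is an electrocyclic ring opening of a cyclobutene.

Handedness aside, one thing differs between the two structures: the group on C7. In the 4-hydroxyphenyl member it is a benzene ring with a hydroxyl group para to C7. In the pentafluorophenyl member it is a benzene ring with fluorine on all five remaining ring carbons, two ortho, two meta and one para to C7. Everything else in the two drawings is the same, except that the reactants are drawn with opposite configurations at C7, which does not affect the barriers.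

Each reactant is a cyclobutene: a four-membered carbon ring running C7, C4, C3, C5 and back to C7, with the double bond between C4 and C3, a methylene at C5, and at C7 one hydrogen plus the aryl group.

Bond changes, the same for both members: C7-C5 breaks, and that opens the ring. C7-C4 rises to a double bond, C3-C5 rises to a double bond, and C4-C3 drops to a single bond. No pair of unbonded atoms becomes bonded.

Position of the varied group: it sits directly on C7, an atom of the breaking bond. Its own ring bonds stay as drawn.

Each product is an open-chain diene on the four carbons C7, C4, C3 and C5, with a methylene end at C5, the aryl group on the other end at C7, and the C7-C4 double bond drawn trans.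

At 1.0 kcal/mol or less a gap counts as too close to call; each structure is the one optimised in the gas phase, with the solvent model added by a single-point calculation; the numbers compared are electronic energies at B3LYP-D3(BJ)/def2-SVP; for either member a barrier is the height above the reactant at its lowest located minimum.

In the gas phase the calculation gives 26.5 kcal/mol for the 4-hydroxyphenyl member and 28.2 kcal/mol for the pentafluorophenyl member, a gap of 1.7 kcal/mol with the 4-hydroxyphenyl member as the lower.

The 4-hydroxyphenyl member comes to a barrier of 26.2 kcal/mol in a conductor-like polarizable continuum model of acetonitrile, the pentafluorophenyl member to one of 28.3 kcal/mol: the two lie 2.1 kcal/mol apart, and the 4-hydroxyphenyl member has the lower barrier.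

The change from the gas phase to the conductor-like model of acetonitrile moves the 4-hydroxyphenyl member's barrier by -0.3 kcal/mol and the pentafluorophenyl member's by +0.1 kcal/mol; the gap between the two, counted as the pentafluorophenyl member's barrier less the 4-hydroxyphenyl member's, changes from +1.7 kcal/mol to +2.1 kcal/mol, by 0.4 kcal/mol.

Among 177 counted pairs that 120 reactions of the class form, a single barrier moves by a median of 0.2 kcal/mol, the gap of a pair by a median of 0.2 kcal/mol, signs left aside; eight of ten gaps stay within 0.4 kcal/mol; of the 110 pairs whose gap is called in the gas phase, the order in the conductor-like model of acetonitrile is the same in 108, the reverse in none and too close to call in 2; the count takes in this pair too.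

As for a further pair of this class, take the gap in the gas phase as the estimate of the gap in the conductor-like model of acetonitrile, usually to within 0.4 kcal/mol; a barrier's own median move, 0.2 kcal/mol, does not exceed a gap's 0.2 kcal/mol; what is counted is what the change of medium does to a pair's gap, not the error of the continuum model.

This pair's gap moves by 0.4 kcal/mol, within the allowance of 0.4 kcal/mol; the order of the two holds, with the 4-hydroxyphenyl member the lower in the gas phase as in the conductor-like model of acetonitrile.

How often such an estimate holds was counted on some computed cases of the class; for further cases it may hold less often.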